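In `COc1cccc([S@@:1](=O)[O:6][CH2:7][CH:5]=[CH2:4])c1>>COc1cccc([S@:1](=O)([CH2:4][CH:5]=[CH2:7])=[O:6])c1` the bond to be made is C4-S1 and the bond to be broken is C7-O6. As drawn, from left to right, this step is a [2,3] rearrangement of an allyl sulfinate to an allyl sulfone. The reactant `[CH2:4]=[CH:5][CH2:7][O:6][S@:1](=O)c1cccc(OC)c1` is an ester of a sulfinic acid. Its S1 carries three groups as drawn: a terminal oxygen on a double bond, the single-bonded O6, and an aryl ring with a methoxy group meta to S1. O6 carries the allyl chain at the methylene carbon C7; C5 bears one hydrogen, and C4 is the terminal methylene of the double bond. The product `[CH2:7]=[CH:5][CH2:4][S:1](=O)(=[O:6])c1cccc(OC)c1` has four groups on S1: two oxygens, each drawn with a double bond, the aryl ring, and the allyl chain, joined at C4. C4-C5 drops to a single bond, C5-C7 rises to a double bond, and O6-S1 rises to a double bond. At the saddle point the reacting atoms S1, O6, C7, C5 and C4 form a ring of five atoms. All barriers rest on electronic energies from B3LYP-D3(BJ)/def2-SVP; a solvent model enters by single points alone, on the geometries optimised in the gas phase; every barrier is taken from the reactant at its lowest located minimum. This step's barrier is 33.6 kcal/mol in the gas phase and 31.4 kcal/mol in a conductor-like polarizable continuum model of acetonitrile: the change of medium shifts the barrier by -2.2 kcal/mol. In the class as counted, 96 steps, the same change of medium shifts the barrier by -3.2 kcal/mol in the median, and by -4.4 kcal/mol to -2.5 kcal/mol in eight of ten; this step belongs to those counted and lies above that span. With a further step of the class in view, the class's rule gives that step's barrier in the conductor-like model of acetonitrile as the one in the gas phase less 3.2 kcal/mol; the margin on that is 1.2 kcal/mol, the span's greatest distance from the median; the margin takes up the spread of the shift: how near a continuum model comes to a real solvent is another matter. Taking this step as the case, 33.6 kcal/mol less 3.2 kcal/mol is 30.4 kcal/mol, beside 31.4 kcal/mol computed in the conductor-like model of acetonitrile, a distance of 1.0 kcal/mol, inside the margin; the barrier in the gas phase, left as it is, lies 2.2 kcal/mol from the value computed in the conductor-like model of acetonitrile; a step past the span's end nearer the median may still be inside the margin, which goes by the longer side.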